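We change one group and leave everything else alone: the nitro group of `C#CC(C)(C)[N+](=O)[O-]` is swapped for the propanoyl group of `C#CC(C)(C)C(=O)CC`. Each alkyne meets the same partner, `CSO`. Let us draw the nitro reaction with its labels, `CC(C)([N+](=O)[O-])[C:5]#[CH:7].C[S:6][OH:1]>>CC(C)([N+](=O)[O-])/[CH:5]=[CH:7]/[S@@:6](C)=[O:1]`, and read it from left to right. H1 leaves O1 and lands on C5, and sulfur binds the terminal carbon: C5-H1 forms, C7-S6 forms and O1-H1 breaks. The varied group stands on the dimethyl carbon, and that carbon is joined to C5. We are therefore next to an atom that gains a bond, with the group itself on none of the reacting atoms.

Two things are open on the board. How high is the barrier with each group? And how do the three bonds stand at each transition state?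

Let us fix our conventions: barriers are counted from the separated molecules; unless something else is named they are given in electronic energy, in the gas phase, at ωB97M-V/def2-TZVP//B3LYP-D3(BJ)/def2-SVP. In the calculation, from the propanoyl member to the nitro member the barrier in electronic energy above the separated molecules at ωB97M-V/def2-TZVP//B3LYP-D3(BJ)/def2-SVP in the gas phase goes down by 4.8 kcal/mol, from 15.4 kcal/mol to 10.6 kcal/mol.

Now the two transition states, and the bond orders are of Wiberg's kind, in the IAO basis and the charges are IAO charges, at B3LYP-D3(BJ)/def2-SVP. The group stands beside C5, and C5 receives H1. The bond to ask about next is C5-H1, set against O1-H1, the bond that releases the same hydrogen. For the nitro group, we find that O1-H1 and C5-H1 are about equally far along at the transition state of the nitro member. We turn to the propanoyl group, and at the transition state of the propanoyl member, O1-H1 and C5-H1 are about equally far along.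

What about C7-S6, at the far end of the triple bond? At the transition state of the nitro member, C7-S6 is further along than C5-H1, and C7-S6 is further along than O1-H1 at the transition state of the nitro member.

How far has the whole set of bonds come? Placing the two side by side, the mean share of their change in bond order that the three forming and breaking bonds have made at the transition state of the nitro member, 35%, is smaller than that at the transition state of the propanoyl member, 41%. In the computed path, the transition state of the nitro member is early, and the transition state of the propanoyl member is central.

How evenly do the three bonds change? Here the synchronicity at the transition state of the propanoyl member, 0.94, is larger than that at the transition state of the nitro member, 0.82.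

Next we look at the charges on the travelling hydrogen and on the carbon receiving it. The nitro member shows a charge of 0.27 e on H1 at the transition state of the nitro member and a charge of -0.20 e on C5. The propanoyl member shows a charge of 0.25 e on H1 at the transition state of the propanoyl member and a charge of -0.18 e on C5. On the remaining reacting atoms, the two members are about the same in the charge on C7, the charge on S6 and the charge on O1, all at the transition state.

Where does the step end? We draw the products, `C[S@@](=O)/C=C/C(C)(C)[N+](=O)[O-]` and `CCC(=O)C(C)(C)/C=C/[S@](C)=O`. For these two end points, the reaction energy in electronic energy between the separate, relaxed molecules of the two sides at ωB97M-V/def2-TZVP//B3LYP-D3(BJ)/def2-SVP in the gas phase for the propanoyl member, -30.4 kcal/mol, is higher than that for the nitro member, -33.9 kcal/mol.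

For a second look at the barriers, the barrier in electronic energy above the separated molecules at B3LYP-D3(BJ)/def2-SVP in the gas phase for the propanoyl member, 8.6 kcal/mol, is higher than that for the nitro member, 5.4 kcal/mol.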